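How does `C[C:1](=[C:8]=O)C(C)C` combine with `CC(C)[CH:3]=[O:9]` into a lactone, and what separates the two lactones it can give?

It helps to begin with the bonds, so let us list them. Two new bonds have to form, C1-C3 and C8-O9. C1-C8 drops to a single bond, and C3-O9 drops to a single bond. Here is the whole change with the reacting atoms labelled: `CC(C)[C:1](C)=[C:8]=O.CC(C)[CH:3]=[O:9]>>CC(C)[C@:1]1(C)[C:8](=O)[O:9][C@@H:3]1C(C)C`. Read it slowly, atom by atom. C1 is the carbon that bears the methyl and the isopropyl group, and it is double-bonded to C8. C8 also carries an oxygen of its own, which stays on it as the carbonyl oxygen of the product. C3 is the carbon with one hydrogen and an isopropyl group, and it is double-bonded to O9. Now trace the new connections: C1 joins C3, C3 keeps O9, O9 joins C8, and C8 keeps C1. The loop closes on itself. Drawn out, the product has a four-membered ring. C1 ends up with four different neighbours, and C3 does as well.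

That is where the fork lies. Both paths start from the same two molecules and change exactly the same bonds, so they differ by name and by the product they reach. One ends in the cis lactone, `CC(C)[C@H:3]1[O:9][C:8](=O)[C@@:1]1(C)C(C)C`, and the other in the trans lactone, `CC(C)[C@H:3]1[O:9][C:8](=O)[C@:1]1(C)C(C)C`. Compare the two drawings carefully. They differ at C1, where the methyl and the isopropyl group trade places, while C3 is written the same in both.

Three things are open. How far have C1-C3 and C8-O9 come at each transition state? How high is each barrier? And what differs between the two transition states?

One note on terms for what comes next: by bond order is meant the Wiberg bond order in the IAO basis, by charge the IAO charge, at B3LYP-D3(BJ)/def2-SVP.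

Take the cis lactone path and look at its two forming bonds. The optimised structure has 2.52 Å for C1-C3 and 1.71 Å for C8-O9 at the transition state of the cis lactone path. Now the other path, with the same two bonds in view. Here the calculation has 2.31 Å for C1-C3 and 1.86 Å for C8-O9 at the transition state of the trans lactone path. Where do these structures stand along their paths? The transition state is early in both paths.

Now for the energies, and one convention covers them: barriers are counted from the separated molecules; unless something else is named they are given in electronic energy, in the gas phase, at ωB97M-V/def2-TZVP//B3LYP-D3(BJ)/def2-SVP. With that settled, we can set the two paths side by side. In the calculation, going from the cis lactone path to the trans lactone path lowers the barrier in electronic energy above the separated molecules at ωB97M-V/def2-TZVP//B3LYP-D3(BJ)/def2-SVP in the gas phase by 2.5 kcal/mol, from 27.2 kcal/mol to 24.7 kcal/mol. The trans lactone path is favoured over the cis lactone path, of the paths computed. For comparison, the barrier in electronic energy above the separated molecules at B3LYP-D3(BJ)/def2-SVP in the gas phase on the trans lactone path, 21.4 kcal/mol, is lower than that on the cis lactone path, 22.9 kcal/mol. Turning to the two products, the reaction energy in electronic energy between the separate, relaxed molecules of the two sides at ωB97M-V/def2-TZVP//B3LYP-D3(BJ)/def2-SVP in the gas phase on the trans lactone path, -36.5 kcal/mol, is lower than that on the cis lactone path, -33.1 kcal/mol.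

What sets the two transition states apart? Take one question at a time. Which of them holds C1 and C3 closer together? C1-C3 at the transition state of the trans lactone path, 2.31 Å, is shorter than that bond at the transition state of the cis lactone path, 2.52 Å. And which holds C8 and O9 closer together? C8-O9 at the transition state of the cis lactone path, 1.71 Å, is shorter than that bond at the transition state of the trans lactone path, 1.86 Å.

Then the charges, atom by atom. On the three carbons of the ring, the two paths are about the same in the charge on C1, the charge on C8 and the charge on C3, all at the transition state. That leaves O9, the fourth ring atom. The charge on O9 at the transition state of the cis lactone path, -0.36 e, is more positive than that at the transition state of the trans lactone path, -0.44 e.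

Does the barrier go along with the charge on O9 in this pair?

In this pair the lower barrier in electronic energy above the separated molecules at ωB97M-V/def2-TZVP//B3LYP-D3(BJ)/def2-SVP in the gas phase goes with the more negative charge on O9 at the transition state.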